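Start with the groups on the reacting atoms in the step as drawn: `C/[N:7]=[C:1](\c1ccc(-c2ncco2)cc1)[N:4]=[N+:3]=[N-:5]>>C[n:7]1[c:1](-c2ccc(-c3ncco3)cc2)[n:4][n:3][n:5]1`. As drawn, from left to right, this step is an azide-tetrazole ring closure.

What do you find on the left-hand side? Take C1 as your centre. It carries a benzene ring, and that ring holds an oxazole ring in the para position, joined through the oxazole carbon that lies between its oxygen and its nitrogen. C1 also holds a double bond to N7, and N7 bears a methyl group. The third neighbour of C1 is N4, the inner end of the azide group. Follow that group outward and you pass N3, with its formal positive charge, and reach N5, with its formal negative charge.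

Now, which two atoms meet? Count along the chain N7, C1, N4, N3, N5, and you see that N7 and N5 are its two ends. Joining them turns an open chain into a ring.

What changes between these atoms? One bond forms, the new N7-N5 bond, and no bond breaks. Write the product with localised bonds and you can read off the rest: N7-C1 and N4-N3 drop to single bonds, and C1-N4 rises to a double bond.

The product holds a new five-membered ring of one carbon and four nitrogens. Its formal charges are gone. In that ring N7 keeps its methyl group, C1 keeps its benzene ring, and the other three nitrogens bear no substituent.

Barriers from the reactant at its lowest located minimum, in electronic energy, in the gas phase, on geometries optimised at B3LYP-D3(BJ)/def2-SVP. At B3LYP-D3(BJ)/def2-SVP this step's barrier is 13.0 kcal/mol, at B3LYP-D3(BJ)/def2-TZVP 13.8 kcal/mol: a move by +0.8 kcal/mol. Of its class 355 steps are computed alike: for them that move has a median of -0.1 kcal/mol, and eight of ten lie between -0.5 kcal/mol and +0.7 kcal/mol: this step lies over the upper end of that span. A small median move, -0.1 kcal/mol: on a next step of this class computed alike allow for 0.8 kcal/mol around the barrier at B3LYP-D3(BJ)/def2-SVP with the median added: so near the sum came to the barrier at B3LYP-D3(BJ)/def2-TZVP in eight of ten or more of these steps. Tried on this step: 12.9 kcal/mol expected, 13.8 kcal/mol found at B3LYP-D3(BJ)/def2-TZVP: off by 0.9 kcal/mol, outside the allowance.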